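Which bonds have to be made and broken in `C[C:3]#[N+:5][CH-:9][C:6](F)=[CH2:2]>>C[C:3]1=[N:5][CH:9]=[C:6](F)[CH2:2]1`? As drawn, from left to right, this step is a 1,5-electrocyclisation of a C-vinyl nitrile ylide. One bond is new on the product side, C3-C2, and no pair of atoms bonded in the reactant comes apart.

What is the reactant? It is an open chain with two formal charges: N5 is positive and C9, which carries one hydrogen, is negative. C3 carries a methyl group and is triply bonded to N5. C9 links N5 to C6, which bears fluorine and is double-bonded to C2, a methylene end.

What is the product? It is a five-membered ring of C3, N5, C9, C6 and C2, with no formal charge. C3-N5 is a double bond in this ring. C9-C6 rises to a double bond, and C6-C2 drops to a single bond. C2 is a ring methylene between C3 and C6.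

Each reaction energy is taken between the reactant and the product, each at its lowest located minimum; the energies are electronic, in the gas phase; the two levels differ in how the energy is computed, not in the structures: the geometries are those of B3LYP-D3(BJ)/def2-SVP. From M06-2X/def2-TZVP to ωB97M-V/def2-TZVP this step's reaction energy goes from -41.7 kcal/mol to -45.7 kcal/mol, a shift of -4.0 kcal/mol. In this class, with 99 steps counted, shifts run from -4.2 kcal/mol to -3.2 kcal/mol in eight cases of ten, with a median of -3.9 kcal/mol; among those counted, this step lies inside that span. On a further step of the class, the estimate of the reaction energy at ωB97M-V/def2-TZVP is the value at M06-2X/def2-TZVP less 3.9 kcal/mol, with a margin of 0.7 kcal/mol, that span's farthest reach from its median; what the margin covers is the shift's spread among the counted steps, not the error of either level. Applied to this step, the rule turns -41.7 kcal/mol into -45.6 kcal/mol (less 3.9 kcal/mol); the value computed at ωB97M-V/def2-TZVP is -45.7 kcal/mol, 0.1 kcal/mol away, inside the margin.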